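`F[C:9]F.C[C:8](Cl)=[CH2:5]`

Two bonds to make: C9-C5 and C9-C8. Nothing drawn has to break outright. C5-C8 drops to a single bond. That is my list, and I commit to it.

Here is the step as drawn: `F[C:9]F.C[C:8](Cl)=[CH2:5]>>C[C@@:8]1(Cl)[C:9](F)(F)[CH2:5]1`. As drawn, from left to right, this step is an addition of a singlet carbene to an alkene (cyclopropanation).

Now I read the atoms, one at a time. C9 carries two fluorines and, on the left, nothing else. C8 carries a methyl group and a chlorine, and it is joined to C5 by the double bond. C5 is the methylene end, with two hydrogens and C8 as its neighbours. So the two alkene carbons differ: one bears two substituents, the other bears none. C9 has to reach both of them, so a ring closes. The drawn product holds a three-membered ring.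

On the right, C9 has four neighbours: two fluorines, C5 and C8. C8 has four different neighbours too: the methyl carbon, the chlorine, C5 and C9. No fluorine moves, and neither does the chlorine. That settles what the drawing can tell me.

I fix my terms next, and then I go to the path. The level here is B3LYP-D3(BJ)/def2-SVP in the gas phase and the kind of energy electronic energy, save where another is named; a barrier is measured from the complex of the two partners. By bond order is meant the Wiberg bond order in the IAO basis, by charge the IAO charge.

The atom to watch is C9, with its distances to C5 and C8. 1% into the stretch of the path in which the bonds change, the electronic energy at B3LYP-D3(BJ)/def2-SVP in the gas phase stands at 0.9 kcal/mol above the complex of the two partners; C9-C5 is 2.59 Å long (bond order 0.10), C9-C8 is 2.92 Å long (0.07).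

Where on the path does the transition state stand? 36% of the stretch of the path in which the bonds change lies before the transition state.

How far have the bond changes come at that point? Judged by how far the bond changes have come at the transition state, 37% on average (under 40% early, over 60% late), the transition state is early; the per cent of the stretch says where it lies on the way, which is another measure.

How high is the climb to it? In the calculation, the climb is a 4.4 kcal/mol barrier at B3LYP-D3(BJ)/def2-SVP in the gas phase, in electronic energy, above the complex of the two partners. Beside it stands a 10.1 kcal/mol barrier at ωB97M-V/def2-TZVP//B3LYP-D3(BJ)/def2-SVP in the gas phase, in electronic energy, above the complex of the two partners.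

I note the shape of the path as a plain fact. The path runs in two stages through a single transition state, with no minimum between them.

Now I read C9-C5 and C9-C8 once more, with the ring in mind. 98% into the stretch of the path in which the bonds change, the electronic energy at B3LYP-D3(BJ)/def2-SVP in the gas phase stands at 24.3 kcal/mol below the complex of the two partners; C9-C5 is 1.47 Å long (bond order 1.00), C9-C8 is 1.77 Å long (0.79).

One thing remains. At 98% of that stretch the path is not yet at its end: the energy there lies 22.6 kcal/mol above the minimum at the product end of the path. The calculation assigns the step a reaction energy of -46.9 kcal/mol at B3LYP-D3(BJ)/def2-SVP in the gas phase, in electronic energy, between the minima at the two ends of the path.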